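How high is the climb to close a five-membered ring across an aldehyde group? Take the step as drawn: `Cl[C:1]#[N+:2][O-:6].FC(F)(F)Oc1cccc([CH:5]=[O:7])c1>>FC(F)(F)Oc1cccc([C@H:5]2[O:6][N:2]=[C:1](Cl)[O:7]2)c1`.

The step drawn here, read from left to right, is a 1,3-dipolar cycloaddition of a nitrile oxide to a carbonyl group.

Partner A is `[O-:6][N+:2]#[C:1]Cl`, which bears C1, N2 and O6, and partner B is `[O:7]=[CH:5]c1cccc(OC(F)(F)F)c1`, which bears C5 and O7.

Read the drawing with me. In partner A, chlorine sits on C1, C1 is triply bonded to N2, and N2 bears O6, with a positive formal charge on N2 and a negative one on O6. In partner B, C5 is the aldehyde carbon, double-bonded to O7, and it carries a hydrogen and a benzene ring with a trifluoromethoxy group in the meta position.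

What has to change? Two bonds form, C1-O7 and O6-C5, and you get a ring of C1, N2, O6, C5 and O7. O7-C5 drops to a single bond, and C1-N2 drops to a double bond.

So what do you find at the transition state? The optimised structure has 1.95 Å for C1-O7 and 2.20 Å for O6-C5 at the transition state. For scale, the path ends with C1-O7 at 1.35 Å at the product end of the path and O6-C5 at 1.42 Å.

One convention for what comes next: charges are IAO charges and bond orders are Wiberg bond orders in the IAO basis. How far has each new bond come? C1-O7 stands at 30% of its change in bond order at the transition state, and O6-C5 stands at 27% of its change in bond order. At the transition state, C1-O7 and O6-C5 are about equally far along. And the old bonds? There you see C1-N2 with a bond order of 2.06 at the transition state and O7-C5 with a bond order of 1.54.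

Where between reactant and product are you at this point? The saddle point is early, and along the path the bonds change in one stage.

Which partner gives electrons? Partner A has given up 0.04 e of charge at the transition state, and partner B has taken up 0.04 e of charge at the transition state. A second convention, now that energies come in: unless the sentence names something else, read every energy as electronic energy at B3LYP-D3(BJ)/def2-SVP in the gas phase and every barrier as measured from the complex of the two partners. On the orbital side, the gap from the HOMO of partner A to the LUMO of partner B, 5.0 eV, is smaller than the gap from the HOMO of partner B to the LUMO of partner A, 6.8 eV.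

Now back to the climb. The calculation gives a 14.8 kcal/mol barrier in electronic energy above the complex of the two partners at B3LYP-D3(BJ)/def2-SVP in the gas phase.

And where does the step end? The path closes with a reaction energy of -27.0 kcal/mol in electronic energy between the minima at the two ends of the path at B3LYP-D3(BJ)/def2-SVP in the gas phase. This step's reaction energy is better taken from ωB97M-V/def2-TZVP, which on the same geometries gives -38.6 kcal/mol.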